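Start with what the forecaster had in front of it: the structures, the bonds that change, the level, the medium and the question. It saw no number of the calculation, and for the next few minutes neither do you. Here is the reaction as drawn: `C[N:7]=[N+:5]=[N-:8].CO[C:3]1=[CH:6]CCC1=O>>CO[C@:3]12C(=O)CC[C@H:6]1[N:8]=[N:5][N:7]2C`. As drawn, from left to right, this step is a 1,3-dipolar cycloaddition of an azide to an alkene. Partner A is `C[N:7]=[N+:5]=[N-:8]`, which bears N5, N7 and N8, and partner B is `CO[C:3]1=[CH:6]CCC1=O`, which bears C3 and C6.

Read the drawing with me. In partner A, N7 carries the methyl group, N5 is the central nitrogen and N8 is the terminal one. In partner B, C3 and C6 share the double bond of the ring. C3 carries the methoxy group and is joined to the ketone carbon, while C6 bears one hydrogen. Two bonds form, N7-C3 and N8-C6, and a new ring closes through C3, C6, N8, N5 and N7. In the product, C3-C6 has dropped to a single bond, and so has N7-N5.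

What did the forecaster make of this? The forecaster reasoned that the carbonyl would pull electron density away from C6. It mistakenly thought that the methoxy group on C3 would reinforce this polarization, when in fact that group is a π donor and pushes electron density onto C6. The forecaster concluded that the terminal N8 should bond best with C6. It expected N7-C3 to be disfavored on two counts: C3 would be turning into a quaternary center beside the carbonyl, and N7 would be carrying its methyl. From that the forecaster expected N8-C6 to run ahead of N7-C3. It guessed a length for each bond at the saddle point.

And how high should the climb be? The forecaster thought the carbonyl should help the addition. It expected the quaternary center at C3 to cost some energy. It guessed a barrier from these two effects.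

Where on the path should the saddle point sit? The forecaster reasoned that both forming bonds would still be longer than their final values. It expected C6 to be pyramidalizing already. It concluded that the transition state should be central.

Now you may open the calculation. Unless something else is named, barriers are counted from the separated molecules and given in enthalpy, in the gas phase, at ωB97M-V/def2-TZVP//B3LYP-D3(BJ)/def2-SVP. How high is the climb? The calculation gives a 19.5 kcal/mol barrier at ωB97M-V/def2-TZVP//B3LYP-D3(BJ)/def2-SVP in the gas phase, in enthalpy, above the separated molecules. The blind forecast of 19.0 kcal/mol for the barrier in enthalpy above the separated molecules at ωB97M-V/def2-TZVP//B3LYP-D3(BJ)/def2-SVP in the gas phase was 0.5 kcal/mol too low, which counts as a hit. For the whole step you then have a -23.6 kcal/mol reaction energy at ωB97M-V/def2-TZVP//B3LYP-D3(BJ)/def2-SVP in the gas phase, in enthalpy, between the separate, relaxed molecules of the two sides. And what lies between the two ends? The path runs in one stage.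

Next, the frontier orbitals. Partner A brings the HOMO of partner A at -7.0 eV at B3LYP-D3(BJ)/def2-SVP and the LUMO of partner A at -0.8 eV at B3LYP-D3(BJ)/def2-SVP. Partner B brings the HOMO of partner B at -6.3 eV at B3LYP-D3(BJ)/def2-SVP and the LUMO of partner B at -1.3 eV at B3LYP-D3(BJ)/def2-SVP. Which pairing is the narrower one? The gap from the HOMO of partner A to the LUMO of partner B at B3LYP-D3(BJ)/def2-SVP, 5.7 eV, and the gap from the HOMO of partner B to the LUMO of partner A at B3LYP-D3(BJ)/def2-SVP, 5.5 eV, are about the same.

Now stand at the saddle point and look at the closing ring. Begin at the carbon that bears the hydrogen: the optimised structure has N8-C6 measuring 1.96 Å at the transition state. The forecast of 2.10 Å for N8-C6 was 0.14 Å too long, which counts as a hit. At the other end of the path stands N8-C6 measuring 1.48 Å at the product end of the path. Cross the ring to the carbon with the methoxy group, and you find N7-C3 measuring 2.29 Å at the transition state. The forecast of 2.35 Å for N7-C3 was 0.06 Å too long, which counts as a hit. The product side of this bond has N7-C3 measuring 1.46 Å at the product end of the path.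

How far have the bonds come, then? By bond order is meant the Wiberg bond order in the IAO basis, by charge the IAO charge, at B3LYP-D3(BJ)/def2-SVP. For the two new bonds you read N8-C6 with a bond order of 0.47 at the transition state and N7-C3 with a bond order of 0.21. Inside partner A stand N7-N5 with a bond order of 1.43 and N5-N8 with a bond order of 1.99. Partner B has C3-C6 with a bond order of 1.34. In terms of progress, N8-C6 stands at 47% of its change in bond order, and N7-C3 stands at 22% of its change in bond order. The two forming bonds have made 35% of their change in bond order on average. Along the path N8-C6 changes before N7-C3. The blind forecast that the transition state would be central does not hold: the saddle point is early.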